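Read the groups off the drawing first: `C/[N:3]=[N+:1](\C)[N-:2]C1CC1.Cl[C:8]#[CH:6]>>C[N:3]1[N:1](C)[N:2](C2CC2)[C:8](Cl)=[CH:6]1`. On the left, N3 carries a methyl group and a double bond to N1. N1 carries a second methyl group and the formal plus charge, and N2 carries a cyclopropyl group and the formal minus charge. On the alkyne, C8 carries the chlorine and C6 carries the hydrogen.

The step drawn here, read from left to right, is a 1,3-dipolar cycloaddition of an azimine to an alkyne. Partner A is `C/[N:3]=[N+:1](\C)[N-:2]C1CC1`, which bears N1, N2 and N3, and partner B is `[CH:6]#[C:8]Cl`, which bears C6 and C8.

Two bonds form, N3-C6 and N2-C8. N3-N1 drops to a single bond, and C6-C8 ends as a double bond. The product is a five-membered ring with the chlorine and the cyclopropyl group on neighbouring atoms.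

Which end of each partner should move in hardest? The forecaster reasoned that N2 was the nucleophilic end, since it bears the formal minus charge and a mildly donating alkyl group. The forecaster thought that the chlorine would draw electron density from C8 and make it the natural site of attack. It reasoned that C6 would then pair with N3. The forecaster concluded that N2-C8 would run ahead of N3-C6, and that it would be the shorter of the two at the transition state. For the height of the step, the forecaster reasoned that partner A would be reactive and that the alkyne would need considerable bending. Both of these should set the barrier.

Now to the transition state itself. The optimised structure has 2.11 Å for N3-C6 and 2.26 Å for N2-C8 at the transition state. The forecast of 2.35 Å for N3-C6 came out 0.24 Å too long. The forecast of 2.15 Å for N2-C8 came out 0.11 Å too short, which counts as a hit.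

How far has each new bond come? Charges are IAO charges and bond orders are Wiberg bond orders in the IAO basis, at B3LYP-D3(BJ)/def2-SVP. The two new bonds stand at N3-C6 with a bond order of 0.35 at the transition state and N2-C8 with a bond order of 0.28. N3-C6 has made 32% of its change in bond order, and N2-C8 has made 27% of its change in bond order. Among the bonds already present in the partners, the calculation has C6-C8 with a bond order of 2.45, N3-N1 with a bond order of 1.29 and N1-N2 with a bond order of 1.32. The saddle point has a single imaginary frequency of 406i cm-1 and a synchronicity of 0.93 at the transition state. The blind forecast that N2-C8 would be further along than N3-C6 at the transition state does not hold: at the transition state, N3-C6 and N2-C8 are about equally far along. The path has a single stage, and the transition state is early.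

Which partner gives up electrons on the way there? Partner A has given up 0.13 e of charge at the transition state, and partner B has taken up 0.13 e of charge at the transition state. On the orbital side, the gap from the HOMO of partner B to the LUMO of partner A at B3LYP-D3(BJ)/def2-SVP, 6.9 eV, is larger than the gap from the HOMO of partner A to the LUMO of partner B at B3LYP-D3(BJ)/def2-SVP, 6.4 eV.

That leaves the height of the climb and the place where the step ends. Barriers are counted from the complex of the two partners; unless something else is named they are given in electronic energy, in the gas phase, at ωB97M-V/def2-TZVP//B3LYP-D3(BJ)/def2-SVP. The calculation arrives at a barrier in electronic energy above the complex of the two partners at ωB97M-V/def2-TZVP//B3LYP-D3(BJ)/def2-SVP in the gas phase that comes to 19.0 kcal/mol. The blind forecast of 12.0 kcal/mol for the barrier in electronic energy above the complex of the two partners at ωB97M-V/def2-TZVP//B3LYP-D3(BJ)/def2-SVP in the gas phase came out 7.0 kcal/mol too low. The step ends with a -50.9 kcal/mol reaction energy in electronic energy between the minima at the two ends of the path at ωB97M-V/def2-TZVP//B3LYP-D3(BJ)/def2-SVP in the gas phase.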